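`C[C@@H:8]1[CH2:9][C:2](c2c(F)c(F)c(F)c(F)c2F)=[N:1]1>>C/[CH:8]=[N:1]\[C:2](c1c(F)c(F)c(F)c(F)c1F)=[CH2:9]`

`CC(=O)[C:2]1=[N:1][C@H:8](C)[CH2:9]1>>CC(=O)[C:2](/[N:1]=[CH:8]\C)=[CH2:9]`

Read from left to right, both reactions drawn here are of one class: each is a four-electron ring opening of a 1-azetine.

Same in both: a four-membered ring of N1, C2, C9 and C8, with a double bond between N1 and C2. Note to self: read the ring in that order, N1, C2, C9, C8, back to N1. C8 is joined to N1 and C9 and carries a methyl group and one hydrogen; it is a stereocentre. C9 is a ring methylene, bonded to C2 and C8.

The bond changes are shared as well. C9-C8 breaks and the ring opens; no bond forms between atoms that were apart. N1-C8 rises to a double bond, C9-C2 rises to a double bond, and C2-N1 drops to a single bond.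

The one group that differs is the one on C2. In the pentafluorophenyl member, top line, C2 carries a benzene ring with fluorine on all five remaining carbons, attached through its sixth carbon. In the acetyl member, second line, C2 carries a carbonyl carbon that bears a methyl group. In both, the group stands on a ring atom that is not an end of the breaking bond: C2 sits next to C9, one end of C9-C8, and keeps its group throughout.

Each product is an open chain: C9 is a terminal methylene double-bonded to C2, C2 is single-bonded to N1, and N1 is double-bonded to C8, which still carries its methyl group and a hydrogen. C8 is no longer a stereocentre.

Either member's barrier starts from the reactant at its lowest located minimum; every barrier below is an electronic energy in the gas phase; no lower barrier is named where the two lie within 1.0 kcal/mol; both levels use one set of geometries, optimised at B3LYP-D3(BJ)/def2-SVP. For the pentafluorophenyl member the barrier at B3LYP/def2-SVP is 39.8 kcal/mol, for the acetyl member it is 38.5 kcal/mol; between the two lies a gap of 1.3 kcal/mol, the acetyl member being the lower. At B3LYP-D3(BJ)/def2-SVP, the pentafluorophenyl member has a barrier of 38.8 kcal/mol and the acetyl member one of 37.6 kcal/mol, a gap of 1.2 kcal/mol with the acetyl member as the lower. The change from B3LYP/def2-SVP to B3LYP-D3(BJ)/def2-SVP moves the pentafluorophenyl member's barrier by -1.0 kcal/mol and the acetyl member's by -0.9 kcal/mol; taken as the acetyl member's barrier less the pentafluorophenyl member's, the gap is -1.3 kcal/mol at B3LYP/def2-SVP and -1.2 kcal/mol at B3LYP-D3(BJ)/def2-SVP, a move of 0.1 kcal/mol. Among 399 counted pairs that 336 reactions of the class form, 0.3 kcal/mol is the median size of a barrier's move and 0.2 kcal/mol that of a gap's; eight of ten gaps move by 0.8 kcal/mol or less; 266 of the pairs have a gap that is called at B3LYP/def2-SVP: at B3LYP-D3(BJ)/def2-SVP the order is kept in 254 of these, turned round in none and too close to call in 12; this pair is one of those counted. For a further pair of this class, carry the gap over from B3LYP/def2-SVP to B3LYP-D3(BJ)/def2-SVP unchanged and allow 0.8 kcal/mol, which covers eight cases of ten; a barrier by itself moves by 0.3 kcal/mol in the median, more than a gap (0.2 kcal/mol) but less than twice as far; what is counted is what the change of level does to a pair's gap, not the error of either level. Here the gap moves by 0.1 kcal/mol, which is within the allowance of 0.8 kcal/mol; the acetyl member has the lower barrier at B3LYP/def2-SVP and at B3LYP-D3(BJ)/def2-SVP alike: the order holds.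

How often such an estimate holds was counted on some computed cases of the class; for further cases it may hold less often.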